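What groups sit on the reacting atoms of `C/[C:2](CC#N)=[S+:7]\[O-:6].c1coc([C:5]#[CH:3])n1>>C[C@:2]1(CC#N)[S:7][O:6][C:5](c2ncco2)=[CH:3]1`? On the left stands the sulfine `C/[C:2](CC#N)=[S+:7]\[O-:6]`. Its carbon C2 carries a methyl group and a cyanomethyl group, and its double bond runs to S7. The cyano group hangs on the methylene carbon next to C2. S7 bears a formal plus charge and is joined to O6, which bears a formal minus charge.

And the partner? It is `[CH:3]#[C:5]c1ncco1`, an alkyne. C3 is the end that carries a hydrogen. C5 is joined to an oxazole ring, at the ring carbon that stands between the ring oxygen and the ring nitrogen.

What kind of step joins these two molecules?

The step drawn here, read from left to right, is a 1,3-dipolar cycloaddition of a sulfine (a thiocarbonyl oxide) to an alkyne.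

Which bonds form? Two bonds form, and each links one partner to the other. C2-C3 is a new bond between the carbon of the sulfine that holds the methyl and cyanomethyl groups and the hydrogen-bearing end of the alkyne. O6-C5 is a new bond between the sulfine oxygen and the alkyne carbon that holds the oxazole ring.

What happens to the bonds already there? As drawn, none of them breaks. C2-S7 drops to a single bond. C3-C5 drops to a double bond. S7-O6 is drawn single on both sides of the arrow. The formal charges on S7 and O6 are absent from the product.

What does the product look like? In `C[C@@:2]1(CC#N)[CH:3]=[C:5](c2ncco2)[O:6][S:7]1` a new ring runs through C2, C3, C5, O6 and S7. C2 bears four different groups: methyl, cyanomethyl, S7 and C3, and it is drawn with one configuration. C3 keeps its hydrogen and stands double-bonded to C5. C5 carries O6 and the oxazole ring, whose own atoms and bonds are drawn the same on both sides.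

What shape do the reacting atoms take on the way? At the saddle point, C2, C3, C5, O6 and S7 form a ring of five atoms.

How far along its path does that saddle point lie, and where does this step stand among its like?

At B3LYP-D3(BJ)/def2-SVP in the gas phase: electronic energies, counted from the complex of the two partners; a bond's progress is the share made of its change in Wiberg bond order between the path's two ends. The step has a barrier of 21.5 kcal/mol and a reaction energy of -53.8 kcal/mol. The saddle point in numbers: C2-C3 2.07 Å (bond order 0.42) and O6-C5 2.47 Å (bond order 0.19).

The 405 steps of its class, computed alike, have a median of 30% for how far the two forming bonds have come at the saddle point, and eight of ten lie between 28% and 31%; here it is 30% on the mean: this step lies at that median. Up to a reaction energy of -57.5 kcal/mol, their median, these steps make up the more downhill half, with saddle points at a median of 29%; the other half at 30%: within a point of each other: in this class the two halves do not part; this step is of the less downhill half. Its class beside two others computed alike, in the order of their median reaction energies; each gives that median and the median of how far the bonds have come at the saddle points: this step's class, 405 steps: -57.5 kcal/mol, 30%; a Wolff rearrangement, 90 steps: -23.2 kcal/mol, 40%; a loss of dihydrogen from a five-membered ring (a 1,4-elimination across the ring), 128 steps: +10.1 kcal/mol, 47%. Within 2 points of the median of this step's class: there lie eight of ten or more of its steps, and so much a next step of the class has to allow for. A basis as small as def2-SVP describes oxidised sulfur poorly. On the same geometries the more reliable ωB97M-V/def2-TZVP gives this step a barrier of 29.4 kcal/mol and a reaction energy of -46.5 kcal/mol. At ωB97M-V/def2-TZVP the median reaction energy for this step's class would be about -50 kcal/mol in place of -57.5 kcal/mol. At ωB97M-V/def2-TZVP the median reaction energy for the Wolff rearrangement would be about -33 kcal/mol in place of -23.2 kcal/mol.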